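`C[N:4]([C:2](O)=[O:5])[C:9](=O)O`

Read off the drawing, N4 carries a methyl group and two carboxyl groups, attached through C2 and C9, in this step: `C[N:4]([C:2](O)=[O:5])[C:9](=O)O>>C/[N:4]=[C:2](\O)[O:5][C:9](=O)O`. In this step, as in every member of its class, a carbon-oxygen bond forms, a carbon-nitrogen bond breaks, a carbon-nitrogen single bond becomes a double bond and a carbon-oxygen double bond becomes a single bond; the members are steps that start from one molecule, all from two public data sets and recomputed here. The class takes in which changing bonds share an atom and leaves out all else in a structure; in size the members go up to 10 non-hydrogen atoms. The reactant is a small molecule built round N4, a nitrogen with three bonds to carbon and no hydrogen. The carbon C2 bears a hydroxyl group and the doubly bonded oxygen O5. The carbon C9 bears a hydroxyl group and a doubly bonded oxygen of its own. The carboxyl group on C9 is the part that changes its place: it starts on N4 and ends on O5, an oxygen of the neighbouring carboxyl group. C9-O5 forms and N4-C9 breaks. N4-C2 rises to a double bond, and C2-O5 drops to a single bond. At the saddle point N4, C2, O5 and C9 form a ring of four atoms. The product is a chain with a new oxygen bridge: O5 now links C2 and C9, N4 bears the methyl group and a double bond to C2, and C2 bears its hydroxyl group beside O5. Both barriers are electronic energies in the gas phase, counted from the minimum at the reactant end of the path, on geometries from B3LYP-D3(BJ)/def2-SVP. Between B3LYP-D3(BJ)/def2-SVP and ωB97M-V/def2-TZVP this step's barrier moves by -1.6 kcal/mol: from 49.5 kcal/mol to 47.9 kcal/mol. For that change the class's median is -1.3 kcal/mol over 122 steps computed alike; eight of ten lie between -2.6 kcal/mol and +2.0 kcal/mol; this step lies inside that span. Here the allowance outweighs the class's median move, -1.3 kcal/mol; what carries over to a next step computed alike is the barrier at B3LYP-D3(BJ)/def2-SVP plus the class's median, with an allowance of 3.3 kcal/mol, as an estimate of the barrier at ωB97M-V/def2-TZVP: of the steps counted, eight of ten or more bear that out. This step's own two misses: 1.6 kcal/mol with nothing added, 0.3 kcal/mol with the median added (48.2 kcal/mol against 47.9 kcal/mol); the second is within the allowance. This step is one of the 122 steps counted.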